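`FC(F)(F)[C:5]([O:3][C@@H:4](c1ccoc1)[CH:8]=[CH2:7])=[NH:2]`

How high is the barrier of this step, and from what zero, at what level and in what medium is that height counted?

In the reactant, C4 carries a furan ring, the oxygen O3 and the alkene carbon C8, whose partner C7 is a methylene end. O3 is bonded to C5, which carries a trifluoromethyl group and is double-bonded to the nitrogen N2. Drawn with labels, the reaction is `FC(F)(F)[C:5]([O:3][C@@H:4](c1ccoc1)[CH:8]=[CH2:7])=[NH:2]>>FC(F)(F)[C:5](=[O:3])[NH:2][CH2:7]/[CH:8]=[CH:4]/c1ccoc1`. As drawn, from left to right, this step is a [3,3]-sigmatropic rearrangement of an allylic imidate to an amide (the Overman type). N2-C7 forms, O3-C4 breaks, C5-O3 rises to a double bond, N2-C5 drops to a single bond, C4-C8 rises to a double bond and C8-C7 drops to a single bond. The reacting atoms form a ring of six atoms at the transition state, in the chair shape.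

The forecaster reasoned that the furyl group should ease the barrier by stabilising positive character building at C4 as the carbon-oxygen bond lengthens. The forecaster reasoned that the trifluoromethyl group should weaken the nucleophilic nitrogen and push the barrier up. The forecaster judged that the reaction should run downhill, since an amide carbon-oxygen double bond and a carbon-nitrogen single bond replace an imidate carbon-nitrogen double bond and a carbon-oxygen single bond. Conjugation of the furan ring with the new alkene was expected to add further.

Unless something else is named, an energy here is an electronic energy at ωB97M-V/def2-TZVP on geometries from B3LYP-D3(BJ)/def2-SVP in the gas phase and a barrier is counted from the reactant at its lowest located minimum. The calculation finds a barrier of 31.4 kcal/mol above the reactant at its lowest located minimum, in electronic energy at ωB97M-V/def2-TZVP//B3LYP-D3(BJ)/def2-SVP in the gas phase. The blind forecast of 28.0 kcal/mol for the barrier in electronic energy above the reactant at its lowest located minimum at ωB97M-V/def2-TZVP//B3LYP-D3(BJ)/def2-SVP in the gas phase lies 3.4 kcal/mol under the calculated value.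

The minimum at the reactant end of the path is a starting point of its own. Counted from there, the saddle point stands at a barrier of 23.7 kcal/mol above the minimum at the reactant end of the path, in electronic energy at ωB97M-V/def2-TZVP//B3LYP-D3(BJ)/def2-SVP in the gas phase.

Next comes the level of theory. One set of structures, the saddle point and the minima on both sides as optimised at B3LYP-D3(BJ)/def2-SVP, gives a barrier in electronic energy above the reactant at its lowest located minimum in the gas phase of 25.5 kcal/mol at B3LYP-D3(BJ)/def2-SVP, 23.9 kcal/mol at B3LYP-D3(BJ)/6-31G(d), 32.4 kcal/mol at M06-2X/6-311+G(d,p), 30.1 kcal/mol at PBE0-D3(BJ)/def2-SVP and 31.4 kcal/mol at ωB97M-V/def2-TZVP. Taking the level of the geometries as reference, in electronic energy in the gas phase, the change from B3LYP-D3(BJ)/def2-SVP to B3LYP-D3(BJ)/6-31G(d)//B3LYP-D3(BJ)/def2-SVP lowers the barrier, counted from the reactant at its lowest located minimum, by 1.6 kcal/mol. In the same comparison, in electronic energy in the gas phase, the change from B3LYP-D3(BJ)/def2-SVP to M06-2X/6-311+G(d,p)//B3LYP-D3(BJ)/def2-SVP raises the barrier, counted from the reactant at its lowest located minimum, by 6.9 kcal/mol. Likewise, in electronic energy in the gas phase, the change from B3LYP-D3(BJ)/def2-SVP to PBE0-D3(BJ)/def2-SVP//B3LYP-D3(BJ)/def2-SVP raises the barrier, counted from the reactant at its lowest located minimum, by 4.6 kcal/mol.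

The medium comes last. At B3LYP-D3(BJ)/def2-SVP, in electronic energy, a conductor-like polarizable continuum model of toluene in place of the gas phase lowers the barrier, counted from the reactant at its lowest located minimum, by 2.4 kcal/mol, and at B3LYP-D3(BJ)/def2-SVP, in electronic energy, the SMD (solvation model based on density) continuum model of toluene in place of the gas phase lowers the barrier, counted from the reactant at its lowest located minimum, by 2.4 kcal/mol. At B3LYP-D3(BJ)/def2-SVP, in electronic energy, a conductor-like polarizable continuum model of acetonitrile in place of the gas phase lowers the barrier, counted from the reactant at its lowest located minimum, by 4.4 kcal/mol, and at B3LYP-D3(BJ)/def2-SVP, in electronic energy, the SMD (solvation model based on density) continuum model of acetonitrile in place of the gas phase lowers the barrier, counted from the reactant at its lowest located minimum, by 4.7 kcal/mol.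

The step leads on to the amide. It has a reaction energy of -20.0 kcal/mol between the reactant and the product, each at its lowest located minimum, in electronic energy at ωB97M-V/def2-TZVP//B3LYP-D3(BJ)/def2-SVP in the gas phase. The blind forecast of -21.0 kcal/mol for the reaction energy in electronic energy between the reactant and the product, each at its lowest located minimum at ωB97M-V/def2-TZVP//B3LYP-D3(BJ)/def2-SVP in the gas phase lies 1.0 kcal/mol under the calculated value and counts as a hit. The path shows a reaction energy of -27.6 kcal/mol between the minima at the two ends of the path, in electronic energy at ωB97M-V/def2-TZVP//B3LYP-D3(BJ)/def2-SVP in the gas phase. It also shows a reaction energy of -32.0 kcal/mol between the minima at the two ends of the path, in electronic energy at B3LYP-D3(BJ)/def2-SVP in the gas phase.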